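`[H]/N=C/[CH:12](CC[C:6](C)=[O:13])[NH2:7]>>[H]/N=C/[C:12](CC[CH:6](C)[OH:13])=[N:7]\[H]` is the first reaction, and `C/[CH:1]=[C:3](\C)[N:11]=[C:8]=[CH:5]O>>C[CH:1]1[CH:5](O)[C-:8]=[N+:11]=[C:3]1C` is the second reaction. Between the amino imine that passes hydrogen to the ketone at the end of its chain and the hydroxy ketenimine that closes a ring, which barrier is the higher in electronic energy, and how far apart do the two lie in free energy?

The first reaction starts from an open chain. At one end stands an imine group, whose carbon and nitrogen each bear hydrogen. The imine carbon is joined to C12, which carries H12 and the amine nitrogen N7. H7 is one of the hydrogens on N7. From C12 two methylene groups lead to C6, the carbonyl carbon of a methyl ketone, and O13 is the carbonyl oxygen.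

Two hydrogens change places in this drawing. H12 goes from carbon to carbon: C12-H12 breaks and C6-H12 forms. H7 goes from nitrogen to oxygen: N7-H7 breaks and O13-H7 forms. The reacting atoms form a ring of six atoms at the transition state, running from C12 through H12, C6, O13, H7 and N7 back to C12. In the same step C12-N7 rises to a double bond and C6-O13 drops to a single bond.

The end of the first reaction holds two groups that were absent at its start. The amine has become an imine at C12, which now stands right beside the imine group that was already there. The ketone has become a secondary alcohol at C6, whose carbon bears the methyl group, H12 and the hydroxy group. Every bond between carbon atoms stays as drawn, and the chain stays open.

The second reaction also starts from an open chain, built quite differently. C1 carries a methyl group and a hydrogen, and a double bond joins it to C3. C3 carries a second methyl group and the nitrogen N11. A double bond joins N11 to C8, and another joins C8 to C5, which holds a hydrogen and a hydroxy group. The atoms N11, C8 and C5 make up the ketenimine, and C1 and C3 make up the alkene attached to its nitrogen.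

Here the two ends of that row of atoms meet. C5-C1 forms, and it is the one new bond in the drawing. The reacting atoms form a ring of five atoms at the transition state. C5-C8 drops to a single bond, C3-C1 drops to a single bond, and C3-N11 rises to a double bond.

The product of the second reaction is a ring of five atoms: C1, C3, N11, C8 and C5. The drawing places a negative formal charge on C8 and a positive formal charge on N11. C1 and C3 keep their methyl groups, C5 keeps its hydroxy group, and each hydrogen stays on the atom that carried it at the start.

Laid next to each other, the two drawings share little beyond their elements and a methyl group. Each passes through a ring of reacting atoms. The ring of the first reaction holds two hydrogens, and the ring of the second reaction is made of heavy atoms alone. The groups differ throughout: ketone, amine and imine in the first reaction, alkene, ketenimine and hydroxy group in the second. The first product is an open chain with an alcohol, and the second product is a charged ring.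

Across the hydrogen shift and the ring closure, one or more of the bonds that form or break in the first reaction end at a hydrogen atom, in the second reaction none does; both start from one molecule and end as one; the two are paired because their electronic barriers lie within 5.0 kcal/mol, their heavy atoms within three, they share no molecule and are not of one class.

All barriers here stand at ωB97M-V/def2-TZVP on geometries from B3LYP-D3(BJ)/def2-SVP in the gas phase; each barrier is counted from the minimum at the reactant end of the path. Zero-point and thermal terms come from a frequency calculation at B3LYP-D3(BJ)/def2-SVP, at 298.15 K.

From electronic energy to free energy, the first reaction's barrier in kcal/mol reads 47.2 (electronic energy), 44.4 (zero-point energy added), 43.4 (enthalpy), 46.5 (free energy, harmonic, 1 atm), 45.8 (free energy, low modes after Grimme, 1 M). The barrier of the second reaction, kind by kind, in kcal/mol: 45.3 (electronic energy), 44.7 (with zero-point energy), 44.0 (enthalpy), 46.0 (free energy, harmonic, 1 atm), 45.7 (free energy, low modes after Grimme, 1 M).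

From 1 atm to 1 M neither free-energy barrier moves: in each reaction one species becomes one saddle point. The low modes' treatment after Grimme moves the first reaction's barrier by -0.7 and the second's by -0.3 kcal/mol in the last step, apart from the standard state.

The first reaction's barrier is the higher by 1.9 kcal/mol in electronic energy; in free energy (low modes after Grimme, 1 M) no more than 1.0 kcal/mol lies between the two. Zero-point energy gives -2.2, the step to enthalpy -0.3, the step to free energy +1.1 and the last step -0.4 kcal/mol to the first reaction's barrier less the second's: in sum -1.8 kcal/mol, from +1.9 kcal/mol in electronic energy to +0.1 kcal/mol in free energy (low modes after Grimme, 1 M); a plus raises the first reaction's barrier against the second's. The largest of the four parts is that of zero-point energy; among pairs of this kind (a hydrogen at the changing bonds in one reaction alone; both from one molecule to one) chosen as this one is, computed alike, in which one step leads at all, it is that step in 74 of every 100; what zero-point energy gives, the step to free energy takes back in part. Zero-point energy shifts the first reaction's barrier by -2.8 and the second reaction's by -0.6 kcal/mol; the lower of the two steps is the first reaction's.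

C12-H12 sits on the carbon that bears both the amine nitrogen N7 and the imine group. The drawings show twelve bonds to hydrogen at the start of the first reaction and nine at the start of the second. The first reaction has twelve modes above 2,500 cm-1 in the reactant and ten at the saddle point; the second has nine and nine; in both the first count equals the number of bonds to hydrogen atoms; the first reaction has two such modes fewer at its saddle point and two bonds to hydrogen that break, C12-H12 and N7-H7; the second reaction has none fewer and none that breaks. The first reaction's zero-point step has -9.0 from the modes above 2,500 cm-1 and +6.2 kcal/mol from all other modes together, the second's -0.2 and -0.4 kcal/mol: the part of the modes above 2,500 cm-1 is the lower in the first reaction. The zero-point step is the lower where a hydrogen is among the atoms whose bonds form or break, as in 79 of 100 pairs of this kind; here every pair of the kind is counted, whichever step leads, and only the two zero-point steps are compared. The modes above 2,500 cm-1 are the stretches of the bonds to hydrogen; in the first reaction the two bonds to hydrogen that break have no such stretch at the saddle point, and these stretches' zero-point energy comes off the barrier; the modes above 2,500 cm-1 put 8.8 kcal/mol between the two zero-point steps, and all other modes together close 6.6 kcal/mol of that gap again.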